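Bonds to make and break in `C(N(c1[c:2]cc(Cl)nc1)C(c1ccc(-c2ccccc2)cc1)=O)[CH:9]=[CH2:3]>>C(N1c2cnc(c[c:2]2[CH2:3][CH:9]C1)Cl)(c1ccc(cc1)-c1ccccc1)=O`: C3-C2 forms, and no drawn bond breaks. C3-C9 turns into a single bond. The radical centre is C2 in the reactant, on the pyridine ring, and C9 in the product.

The step is an attack of an aryl radical on an allyl group that makes a six-membered ring.

What sits around the reacting atoms? C2 is a ring carbon next to the carbon that bears the amide nitrogen, and the chlorine stands on the ring carbon two bonds from C2, beside the ring nitrogen. The amide nitrogen also carries the allyl group: its methylene is bonded to C9, and C3 is the terminal methylene. The carbonyl of the amide bears the biphenyl group, away from the reacting atoms.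

How close do C3 and C2 come at the saddle point? And what length does C3-C9 have there, between the alkene of the reactant and the single bond of the product?

The computation yields a C3-C2 distance of 2.30 Å in the transition structure, with C3-C9 at 1.35 Å at the transition state. For comparison, the reactant shows C3-C9 measuring 1.32 Å at the reactant end of the path. The product shows C3-C9 of length 1.49 Å at the path's end, with C3-C2 at 1.51 Å in the path's last minimum.

How large is the barrier, and where does the step land?

Behind the geometries and energies stands OrbMol v2, which is a neural network potential. In these notes, gas-phase electronic energy is meant, counted from the path's first minimum.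

The ring closure needs a barrier of 6.5 kcal/mol. It comes with a reaction energy of -37.9 kcal/mol from one end of the path to the other. The barrier comes from a single starting conformer. The potential stands in for ωB97M-V with def2-TZVPD.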